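`C1CC1[N+:6](=[CH2:8])[O-:5].C[C:7](C(F)(F)F)=[CH2:1]>>C[C@:7]1(C(F)(F)F)[O:5][N:6](C2CC2)[CH2:8][CH2:1]1`

`C1CC1[N+:6](=[CH2:8])[O-:5].CO[C:7](C)=[CH2:1]>>CO[C@:7]1(C)[O:5][N:6](C2CC2)[CH2:8][CH2:1]1`

Each of the two reactions drawn here, read from left to right, is a 1,3-dipolar cycloaddition of a nitrone to an alkene.

One change between the two drawings: the trifluoromethyl member has a trifluoromethyl group on C7 of the alkene, and the methoxy member has a methoxy group there, bonded through its oxygen. Everything else is identical. The nitrone is the same molecule in both: its methylene end, C8, is double-bonded to N6, which carries the formal plus charge and a cyclopropyl group, and N6 is bonded to O5, which carries the formal minus charge. The alkene has a methylene end, C1, double-bonded to C7, and C7 also holds a methyl group. Two bonds form in each reaction: C8-C1 joins the two methylene ends, and O5-C7 joins the nitrone oxygen to the substituted alkene carbon. C8-N6 drops to a single bond, C1-C7 drops to a single bond, and nothing breaks as drawn. The changed group sits directly on a reacting atom, one that takes on a new bond. Each product is a saturated five-membered ring, running O5, N6, C8, C1, C7, with the cyclopropyl group on N6. In it, C7 is bonded to O5, C1, the methyl group and the changed group.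

The two barriers have the same kind of zero: the separated molecules; two barriers that lie 1.0 kcal/mol or less apart count as too close to call; the kind of energy and the medium stay the same throughout: electronic energy, in the gas phase; no structure is optimised anew for either level: the geometries are those of B3LYP-D3(BJ)/def2-SVP. The members are compared by their endo transition states, and the exo ones are left out. Endo and exo go by the alkene's methyl group here, and not by its trifluoromethyl or ether group.

The barriers at B3LYP/def2-SVP are 17.2 kcal/mol for the trifluoromethyl member and 21.0 kcal/mol for the methoxy member; between the two lies a gap of 3.8 kcal/mol, the trifluoromethyl member being the lower.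

At B3LYP-D3(BJ)/def2-SVP one finds a barrier of 8.7 kcal/mol for the trifluoromethyl member and of 12.7 kcal/mol for the methoxy member: the trifluoromethyl member has the lower barrier, by 4.0 kcal/mol.

The trifluoromethyl member's barrier moves by -8.5 kcal/mol from B3LYP/def2-SVP to B3LYP-D3(BJ)/def2-SVP, the methoxy member's by -8.3 kcal/mol; the gap, the methoxy member's barrier less the trifluoromethyl member's, goes from +3.8 kcal/mol to +4.0 kcal/mol: a move of 0.2 kcal/mol.

Taking the counted pairs of the class together, 436 pairs of 554 reactions, a gap moves by 0.5 kcal/mol in the median where a barrier moves by 8.7 kcal/mol (sizes alone), and by 1.0 kcal/mol or less in eight pairs of ten; the order that is called at B3LYP/def2-SVP, in 314 pairs, stands at B3LYP-D3(BJ)/def2-SVP in 289, is turned round in none and is too close to call in 25; the class's count takes in this pair too.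

Where a further pair of the class comes in, the gap at B3LYP/def2-SVP stands for the gap at B3LYP-D3(BJ)/def2-SVP, give or take 1.0 kcal/mol in eight cases of ten; a single barrier is another matter: its median move, 8.7 kcal/mol, is at least twice the gap's, 0.5 kcal/mol; the 1.0 kcal/mol comes from the spread of the gaps' moves and says nothing of the error of either level.

This pair's own move of the gap, 0.2 kcal/mol, lies within the 1.0 kcal/mol that covers eight cases of ten; the trifluoromethyl member has the lower barrier at B3LYP/def2-SVP and at B3LYP-D3(BJ)/def2-SVP alike: the order holds.

How often such an estimate holds was counted on some computed cases of the class; for further cases it may hold less often.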